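How high is the barrier for `C[S:5]C.C1CC[CH:6]([Cl:1])CC1>>C[S+:5](C)[CH:6]1CCCCC1.[Cl-:1]`, and what does its transition state look like?

Seeing only the drawings, the forecaster reasoned that two neutral molecules would have to become a cation and an anion. The step drawn here, read from left to right, is a bimolecular alkylation of a sulfide by an alkyl halide to a sulfonium salt. Partner A is `C[S:5]C`, which bears S5, and partner B is `[Cl:1][CH:6]1CCCCC1`, which bears Cl1 and C6.

Let us read the drawing atom by atom before going on. On the left of the arrow both molecules are neutral, and S5 has no bond to the ring. S5 carries two methyl groups. The ring of partner B holds six carbons. C6 is the ring carbon that bears Cl1, with a ring methylene on each side. On the right of the arrow S5 carries a formal positive charge and three carbons, and Cl1 stands alone as an anion. So S5-C6 forms and C6-Cl1 breaks, in the same step.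

Now follow the forecaster's reasoning to its end. The forecaster argued that the medium would ease the separating ions but could not remove the cost of separating charge. The forecaster judged sulfur a reasonably good nucleophile and chloride on a secondary carbon a middling leaving group. The two ring methylenes next to C6 should push the barrier up, since the sulfur would have to squeeze past them. The forecaster concluded that these costs would fix the height of the barrier. For the geometry, the forecaster pictured C6-Cl1 stretched beyond its normal length and S5-C6 still longer than its final value. The forecaster assumed that the step would be endothermic in electronic energy, since ions would form from neutral molecules. Such a lengthened breaking bond beside an unfinished new bond should place the structure past the midpoint, and the forecaster concluded that the transition state would be late.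

Now let us set that reasoning aside and go through the calculation, one question at a time. Is there a true saddle point between the two sides? The optimised structure has a single imaginary frequency of 277i cm-1. In that mode, S5-C6 makes up 50% of the stretching of the two forming and breaking bonds in the imaginary mode, and C6-Cl1 makes up 50% of the stretching of the two forming and breaking bonds in the imaginary mode.

Let us stay with the lengths for a while and leave the energies for afterwards. Start with the bond that breaks. It sets out with a C6-Cl1 distance of 1.87 Å at the reactant end of the path. Next comes a C6-Cl1 distance of 2.65 Å at the transition state. The forecast of 2.45 Å for C6-Cl1 was 0.20 Å too short.

Now the bond that forms. Here the structure shows an S5-C6 distance of 2.66 Å. The forecast of 2.35 Å for S5-C6 was 0.31 Å too short. Next along the path comes an S5-C6 distance of 1.85 Å at the product end of the path.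

With the geometry in hand, we can ask what the climb costs. One convention comes first: what follows is electronic energy at ωB97M-V/def2-TZVP on geometries from B3LYP-D3(BJ)/ma-def2-SVP (with p functions on hydrogen) in a conductor-like polarizable continuum model of acetonitrile wherever nothing else is named, with each barrier counted from the separated molecules; the geometries were optimised in that medium too. The cost can be split between the two partners: the 0.1 kcal/mol of electronic energy to distort partner A, the 24.3 kcal/mol of electronic energy to distort partner B and the electronic interaction energy of -8.8 kcal/mol between them add up to the barrier of 15.6 kcal/mol in electronic energy above the separated molecules at B3LYP-D3(BJ)/ma-def2-SVP (with p functions on hydrogen) in a conductor-like polarizable continuum model of acetonitrile. The climb itself, in the convention just given, comes to a 25.3 kcal/mol barrier in electronic energy above the separated molecules at ωB97M-V/def2-TZVP//B3LYP-D3(BJ)/ma-def2-SVP (with p functions on hydrogen) in a conductor-like polarizable continuum model of acetonitrile. The blind forecast of 28.0 kcal/mol for the barrier in electronic energy above the separated molecules at ωB97M-V/def2-TZVP//B3LYP-D3(BJ)/ma-def2-SVP (with p functions on hydrogen) in a conductor-like polarizable continuum model of acetonitrile was 2.7 kcal/mol too high.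

Look next at the frontier orbitals, taken one partner at a time. Partner A has the HOMO of partner A at -6.3 eV at B3LYP-D3(BJ)/ma-def2-SVP (with p functions on hydrogen) and the LUMO of partner A at 0.4 eV at B3LYP-D3(BJ)/ma-def2-SVP (with p functions on hydrogen). Partner B has the HOMO of partner B at -8.0 eV at B3LYP-D3(BJ)/ma-def2-SVP (with p functions on hydrogen) and the LUMO of partner B at 0.0 eV at B3LYP-D3(BJ)/ma-def2-SVP (with p functions on hydrogen). Which pairing of the two brings the orbitals closest? The gap from the HOMO of partner A to the LUMO of partner B at B3LYP-D3(BJ)/ma-def2-SVP (with p functions on hydrogen), 6.3 eV, is smaller than the gap from the HOMO of partner B to the LUMO of partner A at B3LYP-D3(BJ)/ma-def2-SVP (with p functions on hydrogen), 8.4 eV.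

That leaves the last question: what does the transition state look like? The charges are IAO charges and the bond orders are of Wiberg's kind, in the IAO basis, at B3LYP-D3(BJ)/ma-def2-SVP (with p functions on hydrogen). Charge passes between the partners: partner A has given up 0.23 e of charge at the transition state, and partner B has taken up 0.23 e of charge at the transition state. The two bonds stand at S5-C6 with a bond order of 0.30 at the transition state and C6-Cl1 with a bond order of 0.28. In terms of progress, S5-C6 has made 33% of its change in bond order, and C6-Cl1 has made 71% of its change in bond order. At the transition state, C6-Cl1 is further along than S5-C6, and the calculation gives a synchronicity of 0.63 at the transition state. Along the path the bonds change in one stage, and along the path C6-Cl1 changes before S5-C6. The two forming and breaking bonds have made 52% of their change in bond order on average at the transition state. The blind forecast that the transition state would be late does not hold: the saddle point is central.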